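Start with the drawing, `C/[N:9]=[C:2](C)/[CH:1]=[C:7](/[N+](=O)[O-])[CH3:3]>>C[NH:9]/[C:2](C)=[CH:1]\[C:7]([N+](=O)[O-])=[CH2:3]`, and with what sits on the reacting atoms. N9 bears a methyl group and is double-bonded to C2, which carries a methyl group of its own and is joined to C1, a carbon with one hydrogen. C1 is double-bonded to C7, and C7 holds the nitro group as well as C3, the methyl carbon bearing H3 and two further hydrogens. As drawn, from left to right, this step is a [1,5] sigmatropic shift of hydrogen from a methyl group, cis to the imine carbon and facing the lone pair of nitrogen, to the nitrogen of a 1-azadiene, giving a dienamine. Note to self on the bonds: H3-C3 breaks and H3-N9 forms, giving N9 three single bonds, to H3, to its methyl group and to C2. C2-N9 drops to a single bond and C1-C2 rises to a double bond. C7-C1 drops to a single bond and C3-C7 rises to a double bond, which makes C3 a methylene end on C7, right beside the nitro group. That gives the product, `C=C(/C=C(/C)NC)[N+](=O)[O-]`. Gas phase, electronic energies, barriers from the reactant at its lowest located minimum; the geometries come from B3LYP-D3(BJ)/def2-SVP. This step's barrier reads 26.6 kcal/mol at M06-2X/def2-TZVP and 27.4 kcal/mol at ωB97M-V/def2-TZVP, a move by +0.8 kcal/mol. In its class the 193 steps computed alike have a median move of +0.5 kcal/mol; eight of ten of those steps lie between +0.2 kcal/mol and +0.8 kcal/mol: this step lies at the upper edge of that span. For a next step of this class computed alike: add the class's median to the barrier at M06-2X/def2-TZVP and allow for 0.3 kcal/mol: in eight of ten or more of these steps the sum lay that near the barrier at ωB97M-V/def2-TZVP. With nothing added this step's barriers at M06-2X/def2-TZVP and at ωB97M-V/def2-TZVP lie 0.8 kcal/mol apart; the class's median added gives a sum of 27.1 kcal/mol, 0.3 kcal/mol away: within the allowance. This step is one of the 193 steps counted.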